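A: Here is the step: `CC(C)[C:5](=O)[O:4]/[C:3](C)=[CH:8]\[C:6](C)=[N:9]\C>>CC(C)[C:5](=O)[N:9](C)/[C:6](C)=[CH:8]\[C:3](C)=[O:4]`. N9-C5 has to form and O4-C5 has to break, and the acyl carbon C5 passes from O4 to N9.

B: What does C5 keep, and what links O4 to N9?

A: C5 keeps its isopropyl group and its carbonyl oxygen. O4 stands on C3, N9 stands on C6 and carries a methyl group, and C8 links C3 and C6.

B: And the bonds along that chain?

A: C3-O4 rises to a double bond, and C6-C8 rises to a double bond. N9-C6 drops to a single bond, and C8-C3 drops to a single bond.

B: How do you class the step?

A: The step drawn here, read from left to right, is a 1,5-shift of an acyl group from oxygen to nitrogen.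

B: Where do the structures come from?

A: The saddle point and the minima on both sides were optimised at B3LYP-D3(BJ)/def2-SVP in the gas phase. Every other level here is a single point on those structures.

B: Then three questions are open. How high is the saddle point, how much energy separates the two sides, and how far does each number differ from level to level?

A: Energies are given in electronic energy at B3LYP-D3(BJ)/def2-SVP in the gas phase, unless something else is named, and a barrier is counted from the reactant at its lowest located minimum. For the passage of the acyl group, the calculation gives a barrier of 6.0 kcal/mol in electronic energy above the reactant at its lowest located minimum at B3LYP-D3(BJ)/def2-SVP in the gas phase. The two sides are separated by a -11.3 kcal/mol reaction energy in electronic energy between the separate, relaxed molecules of the two sides at B3LYP-D3(BJ)/def2-SVP in the gas phase.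

B: Now a single point on the same structures. What comes out?

A: That single point gives a barrier of 8.0 kcal/mol in electronic energy above the reactant at its lowest located minimum at M06-2X/6-311+G(d,p)//B3LYP-D3(BJ)/def2-SVP in the gas phase. For the two sides it has a -9.5 kcal/mol reaction energy in electronic energy between the separate, relaxed molecules of the two sides at M06-2X/6-311+G(d,p)//B3LYP-D3(BJ)/def2-SVP in the gas phase. Going from B3LYP-D3(BJ)/def2-SVP to M06-2X/6-311+G(d,p)//B3LYP-D3(BJ)/def2-SVP, in electronic energy in the gas phase, raises the barrier, counted from the reactant at its lowest located minimum, by 2.1 kcal/mol.

B: And a further single point on those structures?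

A: There the step has a barrier of 8.7 kcal/mol in electronic energy above the reactant at its lowest located minimum at M06-2X/def2-TZVP//B3LYP-D3(BJ)/def2-SVP in the gas phase. Its two sides come with a -8.5 kcal/mol reaction energy in electronic energy between the separate, relaxed molecules of the two sides at M06-2X/def2-TZVP//B3LYP-D3(BJ)/def2-SVP in the gas phase. Going from B3LYP-D3(BJ)/def2-SVP to M06-2X/def2-TZVP//B3LYP-D3(BJ)/def2-SVP, in electronic energy in the gas phase, raises the barrier, counted from the reactant at its lowest located minimum, by 2.7 kcal/mol.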